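In `N#Cc1cccc([N:5]=[N+:7]=[N-:2])c1.C/[CH:1]=[CH:9]/[N+](=O)[O-]>>C[C@H:1]1[N:5](c2cccc(C#N)c2)[N:7]=[N:2][C@@H:9]1[N+](=O)[O-]`, N5 of the azide chain carries an aryl ring with a cyano group in the meta position, and N2 stands at the free end of the chain beyond N7. On the alkene, C1 bears a methyl group and C9 bears a nitro group. N5-C1 forms, N2-C9 forms, and C1-C9 and N5-N7 each drop to a single bond. The product is a five-membered ring that holds three nitrogens in a row and one nitrogen-nitrogen double bond. The nitro-bearing carbon ends up bonded to the terminal nitrogen of the chain, and the methyl-bearing carbon ends up bonded to the aryl-bearing nitrogen. As drawn, from left to right, this step is a 1,3-dipolar cycloaddition of an azide to an alkene.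

The forecaster reasoned that the nitro group makes the alkene strongly electron-poor. The forecaster thought that the meta cyano group should weaken the azide as a donor and raise the barrier slightly. The forecaster judged that the nitro group should more than compensate for this. Such activation should place the barrier below that of unactivated alkenes. The forecaster reasoned that turning two pi bonds into two sigma bonds should be favourable. It expected the product to pay for lost conjugation of the nitro and aryl groups with the former double bond, but it was mistaken about the aryl group, which sits on the azide and was never conjugated with the alkene. The forecaster concluded that the step should be clearly exothermic in electronic energy.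

Unless something else is named, an energy here is an electronic energy at ωB97M-V/def2-TZVP on geometries from B3LYP-D3(BJ)/def2-SVP in the gas phase and a barrier is counted from the separated molecules. How high the saddle point stands is the first question. The calculation gives an 18.7 kcal/mol barrier at ωB97M-V/def2-TZVP//B3LYP-D3(BJ)/def2-SVP in the gas phase, in electronic energy, above the separated molecules. The blind forecast of 18.0 kcal/mol for the barrier in electronic energy above the separated molecules at ωB97M-V/def2-TZVP//B3LYP-D3(BJ)/def2-SVP in the gas phase turned out 0.7 kcal/mol too low, which counts as a hit. Zero-point energy enters next, and the climb comes to a 19.7 kcal/mol barrier at ωB97M-V/def2-TZVP//B3LYP-D3(BJ)/def2-SVP in the gas phase, in electronic energy with zero-point energy, above the separated molecules. The enthalpy of activation is the difference in enthalpy between the saddle point and the separated molecules, with the vibrational and thermal terms counted in. For this step that quantity appears as a 19.3 kcal/mol barrier at ωB97M-V/def2-TZVP//B3LYP-D3(BJ)/def2-SVP in the gas phase, in enthalpy, above the separated molecules. Free energy opens a different scale, with a 32.4 kcal/mol barrier at ωB97M-V/def2-TZVP//B3LYP-D3(BJ)/def2-SVP in the gas phase, in free energy (harmonic, 1 atm), above the separated molecules. Treating the low modes after Grimme leaves a 33.7 kcal/mol barrier at ωB97M-V/def2-TZVP//B3LYP-D3(BJ)/def2-SVP in the gas phase, in free energy (low modes after Grimme, 1 atm), above the separated molecules. The change of standard state from pressure to concentration brings a 30.5 kcal/mol barrier at ωB97M-V/def2-TZVP//B3LYP-D3(BJ)/def2-SVP in the gas phase, in free energy (harmonic, 1 M), above the separated molecules. With the Grimme low modes, the same change brings a 31.8 kcal/mol barrier at ωB97M-V/def2-TZVP//B3LYP-D3(BJ)/def2-SVP in the gas phase, in free energy (low modes after Grimme, 1 M), above the separated molecules.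

Beyond the saddle point lies the product. The step ends with a -20.3 kcal/mol reaction energy at ωB97M-V/def2-TZVP//B3LYP-D3(BJ)/def2-SVP in the gas phase, in electronic energy, between the minima at the two ends of the path. It also shows a -14.9 kcal/mol reaction energy at B3LYP-D3(BJ)/def2-SVP in the gas phase, in electronic energy, between the minima at the two ends of the path. It further shows a -27.7 kcal/mol reaction energy at ωB97M-V/def2-TZVP//B3LYP-D3(BJ)/def2-SVP in the gas phase, in electronic energy, between the separate, relaxed molecules of the two sides. The blind forecast of -28.0 kcal/mol for the reaction energy in electronic energy between the separate, relaxed molecules of the two sides at ωB97M-V/def2-TZVP//B3LYP-D3(BJ)/def2-SVP in the gas phase turned out 0.3 kcal/mol too low, which counts as a hit.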